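For the step `c1c[n:9][c:4]([N:5]=[N+:1]=[N-:6])cc1C1OCCO1>>c1c[n:9]2[n:6][n:1][n:5][c:4]2cc1C1OCCO1`, which bonds change, and how far does the barrier differ between calculations on one and the same saddle point?

The azide group is attached through its inner nitrogen N5 to C4 of the pyridine ring, and C4 is bonded directly to the ring nitrogen N9. Along the azide the chain runs from N5 through N1 to N6. As drawn, the central N1 bears the formal positive charge and the terminal N6 the formal negative charge. N9 has two ring neighbours and carries no substituent, so a third bond can form there.

The pyridine ring has one further substituent, a dioxolane ring. It is attached through its acetal carbon, which bears two oxygens, to the ring carbon opposite N9. One ring carbon bearing hydrogen separates that position from C4. The dioxolane ring appears unchanged on both sides of the reaction.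

Now count the atoms from the ring nitrogen round to the end of the azide: N9, C4, N5, N1, N6. These are five atoms, so a bond from N6 back to N9 closes a five-membered ring. The product as drawn has exactly this ring, made of four nitrogens and one carbon, and it shares C4 and N9 with the six-membered ring. No atom leaves, so reactant and product are isomers, and the formal charges of the azide are gone from the product as drawn. The height of the barrier to this closure comes from the calculation.

Each number in a solvent rests on single points at the gas-phase geometries, in electronic energy at B3LYP-D3(BJ)/def2-SVP, and is set against the gas phase; the barrier is counted from the minimum at the reactant end of the path; up to 0.5 kcal/mol counts as about the same.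

The closure of N6 onto N9 has a barrier of 20.4 kcal/mol in the gas phase.

With the conductor-like model, acetonitrile lowers the barrier by 1.3 kcal/mol; toluene lowers it by 0.7 kcal/mol.

With SMD, acetonitrile lowers the barrier by 2.1 kcal/mol; toluene lowers it by 1.3 kcal/mol.

Between the conductor-like model and SMD the barrier differs most for acetonitrile: by 0.8 kcal/mol, SMD's being the lower.

By charge is meant the IAO charge.

The labelled atoms are the ring nitrogen N9, the ring carbon C4 and the three azide nitrogens N5, N1 and N6, and at them N9-N6 forms, C4-N5 rises to a double bond, N5-N1 drops to a single bond and N1-N6 changes its bond order.

The labelled atoms bear 0.36 e less charge, whatever its sign, at the transition state than at the reactant end of the path.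

In every 100 steps computed alike whose labelled atoms bear over 0.10 e less charge, signs aside, at the transition state, acetonitrile in the conductor-like model lowers the barrier in 31, raises it in 33 and leaves it about the same in 36: this step belongs to the 31 with the lower barrier; in SMD acetonitrile lowers this step's barrier.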